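`C[C:5](=O)[N:1](N)[C:9](O)=[O:2]`

C5-O2 has to be made and N1-C5 has to be broken in `C[C:5](=O)[N:1](N)[C:9](O)=[O:2]>>C[C:5](=O)[O:2]/[C:9](O)=[N:1]/N`: what is the barrier of this step in two kinds of calculation, and what allowance carries over to a next step of its class? The bonds that change in this step: a carbon-oxygen bond forms, a carbon-nitrogen bond breaks, a carbon-nitrogen single bond becomes a double bond and a carbon-oxygen double bond becomes a single bond; the members of its class, steps that start from one molecule, drawn from two public data sets and recomputed here, share this pattern. The sorting looks at the changing bonds and at which of them share an atom, at nothing beyond in the molecule; the members hold up to 10 non-hydrogen atoms.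

The reactant is a substituted hydrazine. N1 carries three groups: an amino group, the acetyl group through its carbon C5, and the carboxyl group through its carbon C9. C5 bears a methyl group and a carbonyl oxygen, and C9 bears a hydroxyl group and the doubly bonded O2. The chain from C5 through N1 and C9 to O2 has the two atoms of the new bond at its ends. At the saddle point N1, C5, C9 and O2 form a ring of four atoms. The acetyl group passes from N1 to O2, and in the same step N1-C9 rises to a double bond and C9-O2 drops to a single bond. In the product O2 bridges C5 and C9 as an ester oxygen, and N1 bears the amino group alone beside its double bond to C9.

Barriers from the minimum at the reactant end of the path, in electronic energy, in the gas phase, on geometries optimised at B3LYP-D3(BJ)/def2-SVP. This step's barrier reads 46.2 kcal/mol at B3LYP-D3(BJ)/def2-SVP and 44.5 kcal/mol at ωB97M-V/def2-TZVP, a move by -1.7 kcal/mol. That move has a median of -1.3 kcal/mol in its class (122 steps computed alike) and runs from -2.6 kcal/mol to +2.0 kcal/mol in eight of ten: this step lies inside that span. A median move of -1.3 kcal/mol is less than the scatter around it: the allowance counts for more than the median; what carries over to a next step computed alike is the barrier at B3LYP-D3(BJ)/def2-SVP plus the class's median, with an allowance of 3.3 kcal/mol, as an estimate of the barrier at ωB97M-V/def2-TZVP: it held in eight of ten or more of these steps. On this step itself the barrier at B3LYP-D3(BJ)/def2-SVP lies 1.7 kcal/mol from the one at ωB97M-V/def2-TZVP; the median added brings it to 44.9 kcal/mol, 0.4 kcal/mol away: within the allowance. This step is itself among the 122 steps counted.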